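`[CH:2]#[CH:5].COC(=O)c1ccc([S:4][OH:8])cc1`

The aromatic ring of the sulfenic acid bears two groups at opposite ring positions: a methyl ester group and the sulfur atom S4. S4 is bonded to the ring carbon and to O8, and O8 carries H8, the one hydrogen on oxygen in this molecule. The partner is acetylene, whose carbons C2 and C5 are joined by a triple bond and carry one hydrogen each and no other group. The step as drawn is `[CH:2]#[CH:5].COC(=O)c1ccc([S:4][OH:8])cc1>>COC(=O)c1ccc([S@:4]([CH:5]=[CH2:2])=[O:8])cc1`. The step drawn here, read from left to right, is a syn addition of a sulfenic acid to an alkyne over five centres, giving the vinyl sulfoxide.

Reading the two sides against each other gives the changes. C5-S4 forms, so S4 carries C5 beside the ring and O8. C2-H8 forms and O8-H8 breaks, so H8 passes from oxygen to carbon. The right side draws C2-C5 as a double bond in place of the triple bond on the left, and S4-O8 as a double bond in place of the single bond. C2 is then a terminal carbon with two hydrogens, C5 holds one hydrogen and S4, and O8 is bonded to S4 alone. Five atoms carry these changes: C2, C5, S4, O8 and H8.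

Two conventions apply to what comes next. Bond orders are Wiberg bond orders in the IAO basis and charges are IAO charges. Unless something else is named, an energy here is an electronic energy at B3LYP-D3(BJ)/def2-SVP in the gas phase and a barrier is counted from the complex of the two partners.

How far is H8 from C2 and from O8, and how far is C5 from S4? 4% of the way along the stretch of the path in which the bonds change, the electronic energy at B3LYP-D3(BJ)/def2-SVP in the gas phase lies 5.8 kcal/mol above the complex of the two partners; C2-H8 measures 1.89 Å (bond order 0.07), C5-S4 measures 2.75 Å (0.07), O8-H8 measures 0.99 Å (0.78). Where does the transition state lie? The transition state lies at 49% of the stretch of the path in which the bonds change. How high is it? The calculation gives a barrier of 16.1 kcal/mol at B3LYP-D3(BJ)/def2-SVP in the gas phase, in electronic energy, above the complex of the two partners. Beside it stands a barrier of 19.5 kcal/mol at ωB97M-V/def2-TZVP//B3LYP-D3(BJ)/def2-SVP in the gas phase, in electronic energy, above the complex of the two partners. How far have the three bonds come at that point? Early or late is judged here by the bond orders: on average the three forming and breaking bonds have come 40% of their way at the transition state (early under 40%, late over 60%), which makes it central; the place on the way, in per cent of the stretch, is a second measure. For H8, at the transition state, O8-H8 and C2-H8 are about equally far along. Along the path the bonds change in one stage.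

The same three bonds, C2-H8, C5-S4 and O8-H8, are the ones to read at the next point. 50% of the way along the stretch of the path in which the bonds change, the electronic energy at B3LYP-D3(BJ)/def2-SVP in the gas phase lies 15.9 kcal/mol above the complex of the two partners; C2-H8 measures 1.39 Å (bond order 0.42), C5-S4 measures 2.36 Å (0.41), O8-H8 measures 1.21 Å (0.46). The point at 50% of that stretch is not the path's end: its energy stands 33.5 kcal/mol above the minimum at the product end of the path. The step has a reaction energy of -17.6 kcal/mol at B3LYP-D3(BJ)/def2-SVP in the gas phase, in electronic energy, between the minima at the two ends of the path.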